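The bonds that have to be made and broken are named by the atom labels of `CC(C)=[C:8]1[O:2][C:4](=O)[C@H:7]1C(=O)C(F)(F)F>>CC(C)=[C:8]=[CH:7]C(=O)C(F)(F)F.O=[C:4]=[O:2]`. The step drawn here, read from left to right, is a loss of carbon dioxide from a 4-alkylidene beta-lactone to an allene. C7-C4 breaks and O2-C8 breaks; C7-C8 rises to a double bond and C4-O2 rises to a double bond. Between atoms that are unbonded in the reactant, no bond forms: all four labelled bonds lie in the ring of `CC(C)=[C:8]1[O:2][C:4](=O)[C@H:7]1C(=O)C(F)(F)F`. That ring is four-membered, with O2 bonded to C8 and C4, and C7 bonded to C4 and C8. C8 is the alkylidene carbon of the ring: beside its ring bonds to O2 and C7, it carries a double bond outside the ring to a carbon that bears two methyl groups. O2 is the ring oxygen and bears no further group. C4 is the lactone carbonyl carbon, with a doubly bonded oxygen outside the ring. C7 is the one saturated carbon of the ring and a stereocentre as drawn; it carries one hydrogen and a trifluoroacetyl group, whose ketone carbon is bonded directly to C7 and bears the trifluoromethyl group. The step gives two molecules, `CC(C)=[C:8]=[CH:7]C(=O)C(F)(F)F` and `O=[C:4]=[O:2]`. In the allene, C8 bears two double bonds, one to C7 and one to the carbon with the two methyl groups, while C7 keeps its hydrogen and its trifluoroacetyl group. In carbon dioxide, C4 bears two double bonds to oxygen, one of them to O2. Electronic energies in the gas phase, barriers from the reactant at its lowest located minimum; both levels on geometries from B3LYP-D3(BJ)/def2-SVP. From B3LYP-D3(BJ)/def2-SVP to ωB97M-V/def2-TZVP this step's barrier goes from 37.5 kcal/mol to 41.2 kcal/mol: by +3.7 kcal/mol. Among the 39 steps of its class computed alike the median move is +3.8 kcal/mol; between +3.2 kcal/mol and +4.4 kcal/mol lie eight of ten: this step lies inside that span. Add the class's median to a barrier at B3LYP-D3(BJ)/def2-SVP: in eight of ten or more of these steps the sum lay within 0.6 kcal/mol of the barrier at ωB97M-V/def2-TZVP; on a next step of the class allow for as much. For this step too the sum came within the allowance: 41.3 kcal/mol, 0.1 kcal/mol from its barrier at ωB97M-V/def2-TZVP; with nothing added the two barriers lie 3.7 kcal/mol apart; this step is one of the 39 steps counted.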